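What happens to the bonds in the step `C/[N:9]=[C:6](N)\[C:1](N)=[CH:4]\C>>C[N:9]1[C@@H:4](C)[C:1](N)=[C:6]1N`, how far does its barrier move between two kinds of calculation, how does that move stand among the steps of its class, and what allowance does a next step of that class call for?

By its class are meant the steps of two public data sets, computed anew, that share its pattern of bonds formed, broken and changed in order between the same elements.

On N9 sits a methyl group. C6, joined to N9 by a double bond, bears an amino group. C1, joined to C6 by a single bond, bears a second amino group, and a double bond links it to C4, which bears a methyl group and one hydrogen. The reactant is an open chain running N9, C6, C1, C4: a carbon-nitrogen double bond and a carbon-carbon double bond joined through a single bond, with no ring anywhere. Both amino groups stand on the two inner atoms of this chain, and a methyl group stands on each of its two end atoms.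

Product and reactant are isomers: no hydrogen moves, no group is lost, one bond forms and none breaks. The two ends of the chain join, and C4-N9 forms. C1-C4 drops to a single bond, C6-N9 drops to a single bond, and C6-C1 rises to a double bond. At the saddle point the reacting atoms form a ring of four atoms.

The product is a four-membered ring of one nitrogen and three carbons. N9 is now a ring nitrogen with three single bonds, one of them to its methyl group. C4 is a saturated ring carbon bearing its methyl group and hydrogen, a stereocentre as drawn. C1 and C6 share the new ring double bond, and each bears its amino group on it.

The geometries come from B3LYP-D3(BJ)/def2-SVP; the barriers, electronic energies in the gas phase, count from the minimum at the reactant end of the path.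

Between B3LYP/def2-SVP and B3LYP-D3(BJ)/def2-SVP this step's barrier moves by -0.2 kcal/mol: from 56.7 kcal/mol to 56.5 kcal/mol.

For that change the class's median is -0.1 kcal/mol over 261 steps computed alike; eight of ten lie between -0.7 kcal/mol and +0.4 kcal/mol; this step lies inside that span.

Between B3LYP/def2-SVP and B3LYP-D3(BJ)/def2-SVP the class's median move is small, -0.1 kcal/mol: on a next step of this class computed alike it is the allowance that counts: 0.6 kcal/mol around the barrier at B3LYP/def2-SVP with the median added, as in eight of ten or more of these steps.

On this step itself 56.7 kcal/mol with the median added gives 56.6 kcal/mol, 0.1 kcal/mol from the 56.5 kcal/mol at B3LYP-D3(BJ)/def2-SVP: within that allowance; without the median added the miss is 0.2 kcal/mol; this step is one of the 261 steps counted.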